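What happens to the atoms of this step, bond by bond?

Begin with the groups that sit on the reacting atoms as drawn: `CCOC(=O)C[N+:7]([B-:3](F)(F)[CH2:4][CH:8]=[CH2:2])=[CH2:1]>>CCOC(=O)C[N:7]([B:3](F)F)[CH2:1][CH2:2][CH:8]=[CH2:4]`.

The step drawn here, read from left to right, is a transfer of the allyl group from boron to the imine carbon within the adduct of an allylborane with an imine, over a ring of six, giving an aminoborane.

In the reactant, N7 bears a formal positive charge and B3 a formal negative one, and the two are bonded to each other. Besides B3, N7 carries a methylene group that leads to the ethyl ester group, and it is doubly bonded to C1, a methylene end with only its two hydrogens beside N7. B3 carries two fluorine atoms and C4, the methylene group of the allyl unit. C4 is joined to C8, and C8 is doubly bonded to the terminal methylene C2.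

C2-C1 forms and C4-B3 breaks. C8-C4 rises to a double bond. C2-C8 drops to a single bond, and N7-C1 drops to a single bond as well.

In the product, neutral N7 bears a chain of four carbons running C1, C2, C8, C4, with a terminal double bond at its end. B3 has three neighbours and no formal charge.

Every barrier here is an electronic energy at B3LYP-D3(BJ)/def2-SVP; as its zero a barrier has the reactant at its lowest located minimum; every structure stays as optimised in the gas phase; a solvent model changes the energy alone.

In the gas phase this step's barrier is 4.5 kcal/mol; in a conductor-like polarizable continuum model of acetonitrile it is 5.7 kcal/mol: the change of medium shifts the barrier by +1.2 kcal/mol.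

In the class as counted, 81 steps, a median shift of +2.1 kcal/mol is found, and a span of +0.9 kcal/mol to +3.2 kcal/mol for eight of ten; this step, itself counted, lies within that span.

When a further step of the class is taken up, its barrier in the gas phase plus 2.1 kcal/mol stands for the one in the conductor-like model of acetonitrile, the margin being 1.2 kcal/mol, the farthest that the span runs from its median; no error of a continuum model is in that margin, only the spread of the shift; more than half of the median shift is margin here (1.2 kcal/mol of 2.1 kcal/mol): the direction carries to a further step, the size much less so.

Carried out on this step, the rule gives 4.5 kcal/mol plus 2.1 kcal/mol, that is 6.6 kcal/mol, while the conductor-like model of acetonitrile gives 5.7 kcal/mol; the two lie 0.9 kcal/mol apart, inside the margin; had nothing been added, 1.2 kcal/mol would lie between the two.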